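Before trusting any barrier, look at what the drawing alone gives. In `[H]/[N:5]=[C:9](\C(C)=O)[O:1][CH:8]=O` the carbon C9 carries three things: the imine nitrogen N5 with its hydrogen, an acetyl group, and the oxygen O1. O1 in turn holds the formyl carbon C8. In `CC(=O)[C:9]([NH:5][CH:8]=O)=[O:1]` the formyl group sits on nitrogen. N5-C8 forms and C8-O1 breaks. C9-O1 rises to a double bond, and N5-C9 drops to a single bond. The formyl group thus moves from O1 to N5, two atoms that are both bonded to C9. At the saddle point the reacting atoms N5, C9, O1 and C8 form a ring of four atoms.

What has to be known next? How high is the climb to that saddle point? And how does the answer depend on the level that is asked? An energy means nothing until its convention is fixed: unless something else is named, an energy here is an electronic energy at B3LYP-D3(BJ)/def2-SVP in the gas phase, and a barrier is counted from the minimum at the reactant end of the path. The saddle point and the minima on both sides of it were optimised at B3LYP-D3(BJ)/def2-SVP; every other level is a single point on those structures.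

For the geometry's own level the calculation gives a barrier in electronic energy above the minimum at the reactant end of the path at B3LYP-D3(BJ)/def2-SVP in the gas phase that comes to 25.2 kcal/mol. What does the same name without the dispersion term say? The calculation gives a barrier in electronic energy above the minimum at the reactant end of the path at B3LYP/def2-SVP//B3LYP-D3(BJ)/def2-SVP in the gas phase that comes to 25.1 kcal/mol. Then come the two levels with the other basis set. One of them yields a barrier in electronic energy above the minimum at the reactant end of the path at M06-2X/def2-TZVP//B3LYP-D3(BJ)/def2-SVP in the gas phase that comes to 27.9 kcal/mol. The other yields a barrier in electronic energy above the minimum at the reactant end of the path at ωB97M-V/def2-TZVP//B3LYP-D3(BJ)/def2-SVP in the gas phase that comes to 25.4 kcal/mol.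

What lies at the far end of the path? The starting level gives a reaction energy in electronic energy between the minima at the two ends of the path at B3LYP-D3(BJ)/def2-SVP in the gas phase that comes to -21.9 kcal/mol. Its partner gives a reaction energy in electronic energy between the minima at the two ends of the path at B3LYP/def2-SVP//B3LYP-D3(BJ)/def2-SVP in the gas phase that comes to -21.8 kcal/mol. The third level gives a reaction energy in electronic energy between the minima at the two ends of the path at M06-2X/def2-TZVP//B3LYP-D3(BJ)/def2-SVP in the gas phase that comes to -18.7 kcal/mol. The fourth gives a reaction energy in electronic energy between the minima at the two ends of the path at ωB97M-V/def2-TZVP//B3LYP-D3(BJ)/def2-SVP in the gas phase that comes to -19.2 kcal/mol.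

How far has each level moved the barrier from its starting value? In the same order: set against B3LYP-D3(BJ)/def2-SVP, B3LYP/def2-SVP//B3LYP-D3(BJ)/def2-SVP moves the barrier, counted from the minimum at the reactant end of the path, by 0.1 kcal/mol, which counts as about the same, both in electronic energy in the gas phase. Next, set against B3LYP-D3(BJ)/def2-SVP, M06-2X/def2-TZVP//B3LYP-D3(BJ)/def2-SVP raises the barrier, counted from the minimum at the reactant end of the path, by 2.7 kcal/mol, both in electronic energy in the gas phase. Finally, set against B3LYP-D3(BJ)/def2-SVP, ωB97M-V/def2-TZVP//B3LYP-D3(BJ)/def2-SVP moves the barrier, counted from the minimum at the reactant end of the path, by 0.2 kcal/mol, which counts as about the same, both in electronic energy in the gas phase.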